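`CN(C)C(=O)[N-:3]/[N+:9](C)=[N:1]/C.FC(F)(F)[C:2]#[CH:7]`

The azimine carries a dimethylcarbamoyl group on N3, the terminal nitrogen with the formal negative charge. The central nitrogen N9 bears a methyl group and the formal positive charge, and the other terminal nitrogen, N1, bears a methyl group and is double-bonded to N9. In the alkyne, C2 carries the trifluoromethyl group and C7 carries a hydrogen. The reaction as drawn is `CN(C)C(=O)[N-:3]/[N+:9](C)=[N:1]/C.FC(F)(F)[C:2]#[CH:7]>>CN(C)C(=O)[N:3]1[N:9](C)[N:1](C)[C:2](C(F)(F)F)=[CH:7]1`. As drawn, from left to right, this step is a 1,3-dipolar cycloaddition of an azimine to an alkyne.

Reading across the arrow, two bonds form, N1-C2 and N3-C7, and the atoms N3, N9, N1, C2 and C7 close a ring of five. N1-N9 drops to a single bond. C2-C7, a triple bond in the alkyne, is drawn as a double bond in the ring, and the product carries no formal charges.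

One and the same saddle point can carry several numbers under the name of barrier, each correct in its own setting. How high does this one stand? How far does the number move when the geometries stay and the level of theory is exchanged? And where does the path end?

Unless something else is named, an energy here is an electronic energy at ωB97M-V/def2-TZVP on geometries from B3LYP-D3(BJ)/def2-SVP in the gas phase, and a barrier is counted from the separated molecules. In these terms the saddle point of this step carries a barrier of 9.3 kcal/mol in electronic energy above the separated molecules at ωB97M-V/def2-TZVP//B3LYP-D3(BJ)/def2-SVP in the gas phase.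

What do the other levels make of the same structures? In the calculation, on the geometries optimised at B3LYP-D3(BJ)/def2-SVP, the saddle point's and those of the minima on both sides, the barrier in electronic energy above the separated molecules in the gas phase comes to 3.4 kcal/mol at B3LYP-D3(BJ)/def2-SVP, 2.9 kcal/mol at B3LYP-D3(BJ)/6-31G(d), 9.7 kcal/mol at M06-2X/def2-TZVP, 7.5 kcal/mol at PBE0-D3(BJ)/def2-TZVP and 9.3 kcal/mol at ωB97M-V/def2-TZVP. Each of these numbers can also be placed beside the one from the level that supplied the geometries. In the case of the basis set exchanged under the same functional, set against B3LYP-D3(BJ)/def2-SVP, B3LYP-D3(BJ)/6-31G(d)//B3LYP-D3(BJ)/def2-SVP moves the barrier, counted from the separated molecules, by 0.5 kcal/mol, which counts as about the same, both in electronic energy in the gas phase. In the second comparison, set against B3LYP-D3(BJ)/def2-SVP, M06-2X/def2-TZVP//B3LYP-D3(BJ)/def2-SVP raises the barrier, counted from the separated molecules, by 6.4 kcal/mol, both in electronic energy in the gas phase. In the third, set against B3LYP-D3(BJ)/def2-SVP, PBE0-D3(BJ)/def2-TZVP//B3LYP-D3(BJ)/def2-SVP raises the barrier, counted from the separated molecules, by 4.2 kcal/mol, both in electronic energy in the gas phase.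

There remains the end of the path, the five-membered ring on the product side. The step has a reaction energy in electronic energy between the minima at the two ends of the path at ωB97M-V/def2-TZVP//B3LYP-D3(BJ)/def2-SVP in the gas phase that comes to -51.6 kcal/mol. The step shows a reaction energy in electronic energy between the minima at the two ends of the path at B3LYP-D3(BJ)/def2-SVP in the gas phase that comes to -49.2 kcal/mol.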